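Which atoms of this ring change their bonds when carbon dioxide leaves, and what sits on them?

Let us take it slowly, and start with the groups as drawn in `CC[n:6]1[n:5][c:9](-c2ccccc2Cl)[o:2][c:7]1=O`. An ethyl group sits on N6. A phenyl ring sits on C9, with a chlorine on the ring carbon next to the one bonded to C9. C7 bears a carbonyl oxygen, which has no label of its own. The whole reaction as drawn is `CC[n:6]1[n:5][c:9](-c2ccccc2Cl)[o:2][c:7]1=O>>CC[N-:6][N+:5]#[C:9]c1ccccc1Cl.O=[C:7]=[O:2]`.

The step drawn here, read from left to right, is a loss of carbon dioxide from a 1,3,4-oxadiazol-2(3H)-one to a nitrile imine.

The reactant is one five-membered ring with two nitrogens, two carbons and one oxygen in it, and it carries no formal charges. Within the ring, C7 is bonded to N6 and O2, C9 to O2 and N5, and N5 to N6.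

Two bonds break: C9-O2 and N6-C7. No new bond links two atoms that were unbonded in the reactant.

The product side holds two separate molecules. One is carbon dioxide, `O=[C:7]=[O:2]`, built from C7, O2 and the carbonyl oxygen. C7 has two neighbours there, both oxygen, and C7-O2 is drawn as a double bond. The other is the nitrile imine `CC[N-:6][N+:5]#[C:9]c1ccccc1Cl`, whose chain runs from N6 through N5 to C9. C9 has two neighbours there, N5 and the ring carbon of the chlorophenyl group, and C9-N5 is drawn as a triple bond. N6 carries a formal negative charge and N5 a formal positive charge.

Only the level of the energy changes: the geometries are those of B3LYP-D3(BJ)/def2-SVP; each reaction energy is taken between the separate, relaxed molecules of the two sides; all energies are electronic energies in the gas phase.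

At B3LYP-D3(BJ)/def2-SVP this step's reaction energy is 45.8 kcal/mol; at B3LYP-D3(BJ)/def2-TZVP it is 38.6 kcal/mol: the reaction energy shifts by -7.2 kcal/mol.

Over 111 counted steps of this class, the same change of level shifts the reaction energy by -7.5 kcal/mol in the median, by -7.9 kcal/mol to -6.9 kcal/mol in eight of ten; among those counted, this step lies inside that span.

For a further step in this class, the reaction energy at B3LYP-D3(BJ)/def2-TZVP is estimated as the one at B3LYP-D3(BJ)/def2-SVP less 7.5 kcal/mol, with a margin of 0.6 kcal/mol, as far as that span reaches from the median; such a margin covers the move from one level to the other and says nothing of the error left at the second.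

On this step: 45.8 kcal/mol less 7.5 kcal/mol gives 38.3 kcal/mol, where B3LYP-D3(BJ)/def2-TZVP gives 38.6 kcal/mol, 0.3 kcal/mol away, inside the margin.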